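We begin with what the forecaster could see: the structures, the bonds that change, the level, the medium and what was asked. It could see no number of the calculation. Let us put the same drawing on the board: `CC/[N:8]=[C:9](\C)[N:4](c1ccco1)[C:3](C)=O>>CC[N:8](/[C:9](C)=[N:4]/c1ccco1)[C:3](C)=O`.

The step drawn here, read from left to right, is a 1,3-shift of an acyl group between the two nitrogens of an amidine.

Let us read the drawing slowly. On the left, N4 carries three groups: the furyl ring, the acetyl group through C3, and C9. C9 carries a methyl group and is drawn double to N8, and N8 carries the ethyl group. On the right the acetyl group stands on N8, next to the ethyl group and C9, while N4 keeps the furyl ring and is drawn double to C9. C3-N8 forms and C3-N4 breaks in the same step. C9-N8 drops to a single bond, and N4-C9 rises to a double bond.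

Now the forecaster's reasoning, told as it went. The forecaster pictured N8 reaching over to C3 in a tight cyclic arrangement of N4, C9, N8 and C3. The forecaster reasoned that the furyl ring would pull electron density from N4 and assist the break of C3-N4. It expected N8 to be a decent nucleophile, although it mistakenly took the lone pair of N8 to be partly tied up in the amidine; in fact that lone pair lies in the plane, outside the π system. It judged the acetyl carbonyl to be ordinary, and it expected the attack to cost something. The forecaster argued that poor overlap and pinched angles in the tight ring would be the main cost. The forecaster inferred a figure for the free-energy barrier from that cost.

It reasoned that the acetyl would simply pass from one amidine nitrogen to the other. A transition state close to symmetric should come of this. It expected the breaking and forming bonds to have similar lengths, each stretched and still partly bonded. The position along the path should be central.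

Now we turn to the calculation. The saddle point it locates has a single imaginary frequency of 291i cm-1. Of the stretching of the two forming and breaking bonds in the imaginary mode, C3-N8 makes up 65%.

Let us take the bond that breaks. The acetyl group starts out with C3-N4 measuring 1.42 Å at the reactant end of the path. At the saddle point we find C3-N4 measuring 1.72 Å at the transition state. The forecast of 1.92 Å for C3-N4 is 0.20 Å longer than the calculated value.

Now the bond that forms. The saddle point has C3-N8 measuring 1.81 Å. The forecast of 1.88 Å for C3-N8 is 0.07 Å longer than the calculated value and counts as a hit. The path closes on C3-N8 measuring 1.41 Å at the product end of the path. Set on the board side by side, C3-N4 at the transition state, 1.72 Å, is shorter than C3-N8, 1.81 Å.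

Lengths are one way to follow these bonds, and bond orders are another. The bond orders are of Wiberg's kind, in the IAO basis and the charges are IAO charges. The saddle point shows a bond order of 0.49 for C3-N8 at the transition state and a bond order of 0.58 for C3-N4. In the amidine core the calculation has a bond order of 1.28 for N4-C9 and a bond order of 1.53 for C9-N8.

What about the charges on the atoms that trade partners? For the incoming nitrogen we write -0.33 e on N8 at the reactant end of the path next to -0.24 e on N8 at the transition state. For the outgoing nitrogen we write -0.19 e on N4 at the reactant end of the path next to -0.25 e on N4 at the transition state. For the acetyl carbon we write 0.44 e on C3 at the reactant end of the path next to 0.45 e on C3 at the transition state.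

How far has each bond come at the saddle point? C3-N8 has covered 44% of the way to its product bond order, and C3-N4 has covered 46% of the way to its product bond order. The two forming and breaking bonds have made 45% of their change in bond order on average. C3-N4 and C3-N8 are about equally far along at the transition state. On the position of the saddle point along the path, the blind forecast that the transition state would be central holds: this is a central transition state.

That leaves the energies. Barriers are counted from the reactant at its lowest located minimum; unless something else is named they are given in free energy (low modes after Grimme, 1 M), in the gas phase, at B3LYP-D3(BJ)/def2-SVP. The step as a whole carries a -6.5 kcal/mol reaction energy in free energy (low modes after Grimme, 1 M) between the separate, relaxed molecules of the two sides at B3LYP-D3(BJ)/def2-SVP in the gas phase. Between the two ends stands a barrier in free energy (low modes after Grimme, 1 M) above the reactant at its lowest located minimum at B3LYP-D3(BJ)/def2-SVP in the gas phase that comes to 23.3 kcal/mol. The blind forecast of 28.0 kcal/mol for the barrier in free energy (low modes after Grimme, 1 M) above the reactant at its lowest located minimum at B3LYP-D3(BJ)/def2-SVP in the gas phase lies 4.7 kcal/mol over the calculated value.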